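`COC(=O)[CH:6]=[N+:2]=[N-:8].COC(=O)CC[C:4]#[CH:5]`

Start with the ring of five reacting atoms at the saddle point, C6, N2, N8, C4 and C5, and find them in the reaction as drawn: `COC(=O)[CH:6]=[N+:2]=[N-:8].COC(=O)CC[C:4]#[CH:5]>>COC(=O)CC[C:4]1=[CH:5][C@H:6](C(=O)OC)[N:2]=[N:8]1`. Count where they come from: three belong to the one molecule and two to the other. In the one on the left, C6 carries an ester group and a hydrogen and is bonded to N2, and N2 is bonded to N8. N2 bears the formal positive charge and N8 the formal negative charge. In the other molecule, C4 and C5 are joined by a triple bond. C5 carries a hydrogen, and C4 carries a chain of two methylene groups that ends in another ester group.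

Which bonds must change? Two bonds form, C6-C5 and N8-C4. C6-N2 drops to a single bond. C5-C4 is drawn triple on the left and double on the right. The step drawn here, read from left to right, is a 1,3-dipolar cycloaddition of a diazo compound to an alkyne.

The saddle point and the minima on both sides were optimised at B3LYP-D3(BJ)/def2-SVP, in gas phase. Every other level you meet here is a single point on those structures. What do you want to ask? How high is the barrier at the geometry's own level? What reaction energy belongs to it? And how far does each number differ from one level to another on the same structures?

The level is B3LYP-D3(BJ)/def2-SVP in the gas phase, the energies are given in electronic energy and a barrier is counted from the separated molecules, unless something else is named. The calculation gives a 12.6 kcal/mol barrier at B3LYP-D3(BJ)/def2-SVP in the gas phase, in electronic energy, above the separated molecules. For the step as drawn, you get a -48.5 kcal/mol reaction energy at B3LYP-D3(BJ)/def2-SVP in the gas phase, in electronic energy, between the separate, relaxed molecules of the two sides.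

Now keep the structures and turn to B3LYP/6-31G(d). What do you find there? On those geometries you meet a 22.0 kcal/mol barrier at B3LYP/6-31G(d)//B3LYP-D3(BJ)/def2-SVP in the gas phase, in electronic energy, above the separated molecules. The step comes with a -43.8 kcal/mol reaction energy at B3LYP/6-31G(d)//B3LYP-D3(BJ)/def2-SVP in the gas phase, in electronic energy, between the separate, relaxed molecules of the two sides. And the shift? Going from B3LYP-D3(BJ)/def2-SVP to B3LYP/6-31G(d)//B3LYP-D3(BJ)/def2-SVP, in electronic energy in the gas phase, raises the barrier, counted from the separated molecules, by 9.4 kcal/mol.

Keep that basis set and take M06-2X/6-31G(d). Here the step carries a 16.2 kcal/mol barrier at M06-2X/6-31G(d)//B3LYP-D3(BJ)/def2-SVP in the gas phase, in electronic energy, above the separated molecules. Its two sides are separated by a -52.4 kcal/mol reaction energy at M06-2X/6-31G(d)//B3LYP-D3(BJ)/def2-SVP in the gas phase, in electronic energy, between the separate, relaxed molecules of the two sides. How far is that barrier from the geometry's own level? Going from B3LYP-D3(BJ)/def2-SVP to M06-2X/6-31G(d)//B3LYP-D3(BJ)/def2-SVP, in electronic energy in the gas phase, raises the barrier, counted from the separated molecules, by 3.6 kcal/mol.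

Next comes PBE0-D3(BJ)/def2-SVP. What do you find on the same geometries? You read a 12.8 kcal/mol barrier at PBE0-D3(BJ)/def2-SVP//B3LYP-D3(BJ)/def2-SVP in the gas phase, in electronic energy, above the separated molecules. Beside it stands a -56.4 kcal/mol reaction energy at PBE0-D3(BJ)/def2-SVP//B3LYP-D3(BJ)/def2-SVP in the gas phase, in electronic energy, between the separate, relaxed molecules of the two sides. And the shift this time? Going from B3LYP-D3(BJ)/def2-SVP to PBE0-D3(BJ)/def2-SVP//B3LYP-D3(BJ)/def2-SVP, in electronic energy in the gas phase, moves the barrier, counted from the separated molecules, by 0.2 kcal/mol: the two values count as about the same.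

The remaining level, ωB97M-V/def2-TZVP, has a basis set of its own. On the same structures, the step has an 18.6 kcal/mol barrier at ωB97M-V/def2-TZVP//B3LYP-D3(BJ)/def2-SVP in the gas phase, in electronic energy, above the separated molecules. With it goes a -50.2 kcal/mol reaction energy at ωB97M-V/def2-TZVP//B3LYP-D3(BJ)/def2-SVP in the gas phase, in electronic energy, between the separate, relaxed molecules of the two sides. What is the shift here? Going from B3LYP-D3(BJ)/def2-SVP to ωB97M-V/def2-TZVP//B3LYP-D3(BJ)/def2-SVP, in electronic energy in the gas phase, raises the barrier, counted from the separated molecules, by 6.0 kcal/mol.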